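Start with what is on the page. `COCc1cccc[n:8]1` is a six-membered ring with one nitrogen and a methoxymethyl group on one carbon. That group sits on the ring carbon right next to N8. `[Br:4][CH:1]1CCC1` is a four-membered carbon ring with one bromine on it. Br4 sits on C1, and C1 also carries one hydrogen and two ring carbons. The reaction as drawn is `COCc1cccc[n:8]1.C1C[CH:1]([Br:4])C1>>COCc1cccc[n+:8]1[CH:1]1CCC1.[Br-:4]`. N8-C1 forms and C1-Br4 breaks, so N8 ends up with a positive charge and Br4 ends up as bromide. As drawn, from left to right, this step is a Menshutkin-type alkylation of an azine at nitrogen by an alkyl halide.

From these structures alone, a forecaster had several things to go on. The forecaster reasoned that N8 would attack C1 from the side opposite Br4. It reasoned that a four-membered ring would resist the flattening that such an attack needs at C1. The methoxymethyl group beside N8 should add a further cost, and the forecaster expected a barrier clearly above that of a simple primary alkylation. The forecaster concluded that neutral partners ending as a pair of ions should give a late transition state. It expected the change at C1-Br4 to run ahead of the change at N8-C1. It pictured the path as running in one stage.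

Now to the calculation. The level is B3LYP-D3(BJ)/ma-def2-SVP (with p functions on hydrogen) in a conductor-like polarizable continuum model of acetonitrile and the energies are given in electronic energy, unless something else is named; a barrier is counted from the complex of the two partners; the geometries were optimised in that medium too. By bond order is meant the Wiberg bond order in the IAO basis, by charge the IAO charge.

The two bonds to watch are N8-C1 and C1-Br4. 3% into the stretch of the path in which the bonds change, the electronic energy at B3LYP-D3(BJ)/ma-def2-SVP (with p functions on hydrogen) in a conductor-like polarizable continuum model of acetonitrile stands at 8.8 kcal/mol above the complex of the two partners; N8-C1 is 2.84 Å long (bond order 0.02), C1-Br4 is 2.21 Å long (0.81).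

Where does the transition state lie? The transition state comes at 41% of the stretch of the path in which the bonds change. The blind forecast that the transition state would be late does not hold: judged by how far the bond changes have come at the transition state, 41% on average (under 40% early, over 60% late), the transition state is central; the per cent of the stretch says where it lies on the way, which is another measure.

In the calculation, the climb to the transition state comes to a barrier of 24.6 kcal/mol in electronic energy above the complex of the two partners at ωB97M-V/def2-TZVP//B3LYP-D3(BJ)/ma-def2-SVP (with p functions on hydrogen) in a conductor-like polarizable continuum model of acetonitrile. Computed along the path itself, the climb is a barrier of 19.5 kcal/mol in electronic energy above the complex of the two partners at B3LYP-D3(BJ)/ma-def2-SVP (with p functions on hydrogen) in a conductor-like polarizable continuum model of acetonitrile. The blind forecast of 26.0 kcal/mol for the barrier in electronic energy above the complex of the two partners at B3LYP-D3(BJ)/ma-def2-SVP (with p functions on hydrogen) in a conductor-like polarizable continuum model of acetonitrile lies 6.5 kcal/mol over the calculated value.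

Do the two bonds change together, or one after the other? At the transition state, C1-Br4 is further along than N8-C1. C1-Br4 reaches half of its change at 35% of the stretch of the path in which the bonds change, and N8-C1 reaches half of its change at 63% of that stretch. As for the sequence, the blind forecast that C1-Br4 would change before N8-C1 along the path holds: along the path N8-C1 lags behind C1-Br4.

Now the shape of the path. The forecast that the path would run in one stage holds: the path runs in one stage.

Here are N8-C1 and C1-Br4 once more. 100% into the stretch of the path in which the bonds change, the electronic energy at B3LYP-D3(BJ)/ma-def2-SVP (with p functions on hydrogen) in a conductor-like polarizable continuum model of acetonitrile stands at 7.5 kcal/mol below the complex of the two partners; N8-C1 is 1.67 Å long (bond order 0.84), C1-Br4 is 3.30 Å long (0.02). The point at 100% of that stretch is not the path's end: its energy stands 14.1 kcal/mol above the minimum at the product end of the path. The calculation gives a -21.6 kcal/mol reaction energy in electronic energy between the minima at the two ends of the path at B3LYP-D3(BJ)/ma-def2-SVP (with p functions on hydrogen) in a conductor-like polarizable continuum model of acetonitrile.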